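`COC(=O)C/[C:8](=[N:6]\C)[N:7]=[N+:4]=[N-:1]`

N6-N1 is the one bond that has to be made, and it closes a ring: N6 is the nitrogen doubly bonded to C8 in the reactant, and N1 is the terminal nitrogen of the azide group. In the same step C8-N7 gains double-bond character and N6-C8 drops to a single bond, and no bond breaks. The reactant, `C/[N:6]=[C:8](\CC(=O)OC)[N:7]=[N+:4]=[N-:1]`, is an open chain built around one carbon, C8. Three neighbours stand on C8: N6, the azide nitrogen N7, and a methylene carbon. N6 carries a methyl group as its one substituent. The azide group is an unbranched chain of three nitrogens, running N7, N4, N1, with a formal positive charge on N4 and a formal negative charge on N1. The methylene carbon links C8 to a methyl ester group, whose carbonyl carbon is bonded to the methylene carbon and whose methoxy oxygen carries the second methyl group of the molecule. The reaction involves one molecule and no partner, so reactant and product contain the same atoms. The product, `COC(=O)C[c:8]1[n:7][n:4][n:1][n:6]1C`, contains a five-membered ring of one carbon and four nitrogens. Going round this ring, the atoms are C8, N6, N1, N4 and N7, and N7 is bonded back to C8. The product as drawn carries no formal charges. The methyl group remains on N6, which is now a ring atom bonded to both C8 and N1. The methylene carbon remains on C8 as the ring's one carbon substituent, and the ester group stands unchanged at the end of this side chain. N1, N4 and N7 carry no substituents in the product.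

A card of this reaction's class is counted over 34 reactions that we have computed ourselves, each with a path that joins its two ends; each is, as drawn, an azide-tetrazole ring closure; all of them start from an N-methylimidoyl azide. Energies are electronic energies at ωB97M-V/def2-TZVP//B3LYP-D3(BJ)/def2-SVP in the gas phase; a barrier counts from the minimum at the reactant end of the path. The card's median barrier is 13.8 kcal/mol, and eight of ten of its barriers lie between 13.6 kcal/mol and 14.0 kcal/mol. The card's test on itself: each member is left out in turn and given the median of the others; the mean absolute error is 0.2 kcal/mol, and 100% of the estimates lie within two kcal/mol. The card's estimate for this reaction, made without it, comes to 13.8 kcal/mol. Its calculated barrier is 13.8 kcal/mol. Against the card's middle eight tenths this barrier lies inside the span. The estimate came out exactly right, to the tenth; the card's mean error is 0.2 kcal/mol. At the saddle point, N6-N1 measures 2.18 Å to 2.20 Å in eight of ten of the card's reactions, 2.19 Å by the card's estimate and 2.19 Å in the calculation. The saddle point is early, judged by how far the bond changes have come.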